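In `c1cc([C:8]2=[CH:1][C@H:7]([SiH3:2])[CH:9]=[CH:6]2)co1>>c1cc([C:8]2=[CH:6][C@@H:9]([SiH3:2])[CH:7]=[CH:1]2)co1`, Si2-C9 has to be made and Si2-C7 has to be broken.

As drawn, from left to right, this step is a [1,5]-sigmatropic shift of a silyl group around a cyclopentadiene ring.

The reactant's ring has five carbons, which run C8, C1, C7, C9, C6 and back to C8. Two double bonds are drawn in it, C8-C1 and C9-C6, and the single bond C6-C8 links them. C7 is the one saturated ring carbon. It bears the silyl group, which is Si2 with its three hydrogens, and one hydrogen, and it is a stereocentre. C1, C9 and C6 each bear one hydrogen. C8 bears no hydrogen; its substituent is a furan ring, attached through a furan carbon that has no bond to the furan oxygen. Of the two ring neighbours of C7, C1 is bonded directly to C8, and C9 reaches C8 through C6. The silyl group ends up on C9.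

Four other bonds change in the same step. C7-C1 rises to a double bond, and C6-C8 rises to a double bond. C9-C6 drops to a single bond, and C8-C1 drops to a single bond.

In the product, C9 is the saturated ring carbon and the stereocentre, with Si2 and one hydrogen on it, and C7 bears one hydrogen. The plain structures `[SiH3][C@@H]1C=CC(c2ccoc2)=C1` and `[SiH3][C@H]1C=CC(c2ccoc2)=C1` differ only in the chirality mark at the silicon-bearing carbon, and the two are mirror images as drawn.

Gas phase, electronic energies, barriers from the reactant at its lowest located minimum; the geometries come from B3LYP-D3(BJ)/def2-SVP.

-0.4 kcal/mol: by so much this step's barrier moves from B3LYP/def2-SVP, 15.4 kcal/mol, to B3LYP-D3(BJ)/def2-SVP, 15.0 kcal/mol.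

That move has a median of -0.4 kcal/mol in its class (212 steps computed alike) and runs from -1.1 kcal/mol to +0.4 kcal/mol in eight of ten: this step lies inside that span.

The class's median move, -0.4 kcal/mol, is small: what counts on a next step of this class computed alike is the allowance: the barrier at B3LYP/def2-SVP with the median added came within 0.8 kcal/mol of the barrier at B3LYP-D3(BJ)/def2-SVP in eight of ten or more of these steps.

Held against this step: the sum, 15.0 kcal/mol, lies 0.0 kcal/mol from the barrier at B3LYP-D3(BJ)/def2-SVP, 15.0 kcal/mol: inside the allowance.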